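`CC(=O)[N-:9]/[N+:5](C)=[N:1]/C.COC(=O)[CH:8]=[CH2:4]`

The bonds to make and to change are N1-C8, N9-C4, N1-N5 and C8-C4, labelled in the reaction as drawn: `CC(=O)[N-:9]/[N+:5](C)=[N:1]/C.COC(=O)[CH:8]=[CH2:4]>>COC(=O)[C@@H:8]1[N:1](C)[N:5](C)[N:9](C(C)=O)[CH2:4]1`.

The step drawn here, read from left to right, is a 1,3-dipolar cycloaddition of an azimine to an alkene.

On the left stand two molecules, and it pays to read each one atom by atom. The azimine is `CC(=O)[N-:9]/[N+:5](C)=[N:1]/C`, a chain of three nitrogens: N9, N5 and N1. N9 carries the formal negative charge and an acetyl group. N5, the middle nitrogen, carries the formal positive charge and a methyl group. N1 is joined to N5 by a double bond as drawn and carries a methyl group of its own. The alkene is `COC(=O)[CH:8]=[CH2:4]`, with its double bond between C8 and C4. C8 bears the methyl ester group and one hydrogen, and C4 is a plain methylene end.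

On the right stands `COC(=O)[C@@H:8]1[N:1](C)[N:5](C)[N:9](C(C)=O)[CH2:4]1`, a saturated five-membered ring of three nitrogens in a row and two carbons.

Now the bookkeeping, the way I would do it on a drawing. N1-C8 forms: the methyl-bearing end of the azimine goes onto the carbon with the ester. N9-C4 forms: the acetyl-bearing end of the azimine goes onto the methylene end. That pairing can be read straight from the product, where the ester stands on the ring carbon bonded to N1 and the acetyl group stands on the nitrogen bonded to C4. N1-N5 drops to a single bond. C8-C4 drops to a single bond. N5 stays joined to N9 and keeps its methyl group. The drawn product carries no formal charges, so the plus on N5 and the minus on N9 are both gone. Every ring atom except C4 ends up with a group on it: the methyl groups on N1 and N5, the acetyl group on N9 and the ester on C8. C8 is a stereocentre in the product, drawn with one configuration.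

The transition state of this step is endo, with the ester carbonyl group s-cis to the C8-C4 double bond.

Counted from the complex of the two partners, the energies are electronic, at B3LYP-D3(BJ)/def2-SVP in the gas phase; how far a bond has come is measured by the share made of its change in Wiberg bond order from end to end of the path. 7.0 kcal/mol is the barrier, -25.4 kcal/mol the reaction energy. The saddle point in numbers: N1-C8 2.38 Å (bond order 0.25) and N9-C4 1.93 Å (bond order 0.48). The 45 steps of its class, computed alike, have a median of 39% for how far the two forming bonds have come at the saddle point, and eight of ten lie between 35% and 41%; here it is 35% on the mean: this step lies at the lower edge of that span, within a point of its end. These steps split at their median reaction energy, -26.9 kcal/mol: the more downhill half has its saddle points at a median of 38%, the other half at 40%: in this class the bonds have come less far at the saddle points of the more downhill steps; this step is of the less downhill half. Its class beside two others computed alike, in the order of their median reaction energies; each gives that median and the median of how far the bonds have come at the saddle points: 149 steps of the kind a 1,3-dipolar cycloaddition of a nitrile imine to an alkyne: -107.9 kcal/mol, 15%; this step's own class, 45 steps: -26.9 kcal/mol, 39%; 54 steps of the kind an ester pyrolysis (syn elimination of an acid from a carboxylic or carbonic ester): +9.6 kcal/mol, 53%. In this step's class the bonds have come within 4 points of the class's median in eight of ten or more of the steps: so much to allow for on a next step of the class; less far the more downhill that next step is.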